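`[CH:7]#[N+:6][S-:5].CC(C)(C)C(=O)[CH:9]=[CH2:3]`

Two bonds have to be made, C7-C3 and S5-C9, in `[CH:7]#[N+:6][S-:5].CC(C)(C)C(=O)[CH:9]=[CH2:3]>>CC(C)(C)C(=O)[C@H:9]1[S:5][N:6]=[CH:7][CH2:3]1`. The step drawn here, read from left to right, is a 1,3-dipolar cycloaddition of a nitrile sulfide to an alkene. Nothing is cut outright: all the atoms of both starting molecules end up in one product. The nitrile sulfide `[CH:7]#[N+:6][S-:5]` is a chain of three atoms, C7, N6 and S5, with a triple bond C7-N6, a formal plus charge on N6 and a formal minus charge on S5. C7 carries one hydrogen and nothing else. The alkene `[CH2:3]=[CH:9]C(=O)C(C)(C)C` is tert-butyl vinyl ketone. Its C3 is a bare methylene end with two hydrogens, and its C9 carries one hydrogen and the carbonyl group, whose carbon in turn bears the tert-butyl group. On the product side stands `CC(C)(C)C(=O)[C@@H:9]1[CH2:3][CH:7]=[N:6][S:5]1`, a five-membered ring of C9, S5, N6, C7 and C3, with the ketone side chain on C9. In that ring C3-C9 drops to a single bond, and C7-N6 is drawn as a double bond, where the starting side has a triple bond. The formal charges on N6 and S5 are gone from the drawing. C9 now has four different neighbours, S5, C3, the carbonyl carbon and hydrogen, and the product is drawn as one configuration there.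

Both levels are run on one set of geometries, from B3LYP-D3(BJ)/def2-SVP; the comparison is of electronic energies in the gas phase; reaction energies are differences between the separate, relaxed molecules of the two sides. This step's reaction energy reads -47.4 kcal/mol at B3LYP-D3(BJ)/def2-SVP and -54.1 kcal/mol at ωB97M-V/def2-TZVP: the reaction energy shifts by -6.7 kcal/mol. In this class, with 792 steps counted, the shift has its median at -7.6 kcal/mol; -9.4 kcal/mol to -6.3 kcal/mol holds eight of ten; among those counted, this step lies inside that span. With a further step of this class in hand, take 7.6 kcal/mol off the value at B3LYP-D3(BJ)/def2-SVP, and the result estimates that step's reaction energy at ωB97M-V/def2-TZVP, allowing 1.8 kcal/mol, that span's farthest reach from its median; it is the shift's spread that the margin measures: how near either level comes to the true value is another matter. On this step: -47.4 kcal/mol less 7.6 kcal/mol gives -55.0 kcal/mol, where ωB97M-V/def2-TZVP gives -54.1 kcal/mol; the difference, 0.9 kcal/mol, is inside the margin.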